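Question: for the rearrangement `C[C:9](C)([N:6]1N[C:5]1=O)[OH:3]>>C[C:9](C)=[N:6]N[C:5](=O)[OH:3]`, which bonds change, what does the transition state look like, and how high is the barrier?

The answer begins with the drawn structures. The reactant `C[C:9](C)([OH:3])[N:6]1N[C:5]1=O` holds a three-membered ring made of two nitrogen atoms and the carbonyl carbon C5. One ring nitrogen bears a hydrogen. The other, N6, bears the carbon C9, and C9 carries two methyl groups and the hydroxyl group whose oxygen is O3. The product `C[C:9](C)=[N:6]N[C:5](=O)[OH:3]` has no ring: C9 is doubly bonded to N6, the two nitrogen atoms remain joined, and C5 is a carboxyl carbon that holds both its carbonyl oxygen and O3. Setting the two drawings side by side gives the list of changes. C5-N6 breaks, which opens the ring. C9-O3 breaks. C5-O3 forms. C9-N6 rises to a double bond. The hydrogen stays on O3 in both drawings. The four reacting atoms O3, C9, N6 and C5 form a ring of four atoms at the transition state.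

What would one expect before any number is seen? The forecaster pictured O3 as an internal nucleophile that would attack the carbonyl carbon. It reasoned that the lone pair on N6 could push O3 off C9 only once the small ring had begun to open. The forecaster concluded that the new bond to C5 should be fairly short while the old bond to C9 should be only partly stretched, so the forming bond should be further along than the breaking carbon-oxygen bond. On the barrier, the forecaster argued that the two methyl groups and the donating nitrogen would assist the departure of O3 from C9. It thought that a cramped four-membered arrangement and the breaking of a carbon-oxygen single bond at a saturated carbon would cost energy. It expected the opening of the small ring to keep the cost below that of an ordinary amide.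

Now the saddle point itself. The calculation gives C5-N6 at 1.64 Å and C9-O3 at 1.83 Å and C5-O3 at 1.67 Å at the transition state. On the breaking carbon-oxygen distance: the forecast of 1.95 Å for C9-O3 came out 0.12 Å too long, which counts as a hit. On the forming carbon-oxygen distance: the forecast of 1.80 Å for C5-O3 came out 0.13 Å too long, which counts as a hit. The two distances to O3 can be set against each other: C9-O3 at the transition state, 1.83 Å, is longer than C5-O3, 1.67 Å.

Lengths of a forming and a breaking bond do not say directly how far each has changed, and bond orders answer that question. For what follows, the bond orders are of Wiberg's kind, in the IAO basis and the charges are IAO charges, at B3LYP-D3(BJ)/def2-SVP on the data set's geometries. The calculation gives C5-O3 with a bond order of 0.56 at the transition state and C9-O3 with a bond order of 0.46. In shares of the whole change, C5-O3 has made 54% of its change in bond order, and C9-O3 has made 53% of its change in bond order. On the two bonds to O3: the blind forecast that C5-O3 would be further along than C9-O3 at the transition state does not hold: at the transition state, C5-O3 and C9-O3 are about equally far along. For the ring bond, C5-N6 has made 48% of its change in bond order at the transition state. For the fourth side of the ring the calculation gives C9-N6 with a bond order of 1.22. Over the whole set, the three forming and breaking bonds have made 52% of their change in bond order on average, and the transition state is central.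

How is the charge spread over the four-membered ring? The calculation finds C5 with a charge of 0.56 e at the transition state and O3 with a charge of -0.50 e. Across the ring it finds C9 with a charge of 0.35 e and N6 with a charge of -0.32 e.

The energies come last, and their convention is this: barriers are counted from the reactant as the data set optimised it on its own; unless something else is named they are given in electronic energy, in the gas phase, at B3LYP-D3/TZVP. The RGD1 data set gives the energies, at B3LYP-D3/TZVP; ours, on the set's geometries, are the bond orders and charges, at B3LYP-D3(BJ)/def2-SVP; the set assigned the saddle point to this reaction with a trained classifier, and it reports no path followed from it at a DFT level. The data set lists this step in the opposite direction: the side told here as the reactant is the one that it lists as the product, and the barrier told here is counted from the data set's own energies of the saddle point and of that side. For the climb from the reactant the calculation gives a 40.8 kcal/mol barrier in electronic energy at B3LYP-D3/TZVP in the gas phase (above the reactant as the data set optimised it on its own). On this height: the blind forecast of 32.0 kcal/mol for the barrier in electronic energy at B3LYP-D3/TZVP in the gas phase (above the reactant as the data set optimised it on its own) came out 8.8 kcal/mol too low. How do the two sides compare? The calculation gives a reaction energy in electronic energy at B3LYP-D3/TZVP in the gas phase (between the molecules of the two sides, each as the data set optimised it on its own) that comes to -40.8 kcal/mol. For the way back from the open-chain product the calculation gives a reverse barrier in electronic energy at B3LYP-D3/TZVP in the gas phase (above the product as the data set optimised it on its own) that comes to 81.6 kcal/mol.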